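In the reaction `C/[N:9]=[CH:5]/[CH:6]=[CH:8]\[O:1][C:2](=O)c1ccc(C(F)(F)F)cc1>>C[N:9](/[CH:5]=[CH:6]\[CH:8]=[O:1])[C:2](=O)c1ccc(C(F)(F)F)cc1`, which bonds change between the labelled atoms, and what barrier does the step have?

N9 bears a methyl group and is joined to C5 by a double bond. C5, C6 and C8 each bear one hydrogen. O1 sits on C8 and links it to C2, the carbonyl carbon of a benzoyl group whose benzene ring carries a trifluoromethyl group para to that carbonyl. The reactant is therefore an imine at one end and an enol ester at the other, and the chain between these ends runs N9, C5, C6, C8, O1, with double and single bonds alternating from N9 onward. A second double bond joins C6 and C8, and C5 and O1 stand cis across it. The reactant and the product are both neutral as drawn, and the benzene ring is the one ring in each. As drawn, from left to right, this step is a 1,5-shift of an acyl group from oxygen to nitrogen.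

At C2, N9-C2 forms and O1-C2 breaks. C2 keeps its carbonyl oxygen and its aryl ring, and its new partner is N9. The four bonds of the chain change their drawn order: N9-C5 drops to a single bond, C5-C6 rises to a double bond, C6-C8 drops to a single bond, and C8-O1 rises to a double bond. The product is an amide and an aldehyde in one molecule: N9 now bears the methyl group, the acyl group and C5, O1 is the carbonyl oxygen on C8, and N9 and C8 stand cis across the new double bond.

Both barriers are electronic energies in the gas phase, counted from the reactant at its lowest located minimum, on geometries from B3LYP-D3(BJ)/def2-SVP. From B3LYP-D3(BJ)/def2-SVP to ωB97M-V/def2-TZVP this step's barrier goes from 11.8 kcal/mol to 13.4 kcal/mol: by +1.6 kcal/mol. The class's own record, 64 steps computed alike: a median move of +2.3 kcal/mol, eight of ten from +1.1 kcal/mol to +3.1 kcal/mol: this step lies inside that span. Add the class's median to a barrier at B3LYP-D3(BJ)/def2-SVP: in eight of ten or more of these steps the sum lay within 1.2 kcal/mol of the barrier at ωB97M-V/def2-TZVP; on a next step of the class allow for as much. For this step the sum is 14.1 kcal/mol and the barrier at ωB97M-V/def2-TZVP 13.4 kcal/mol: 0.7 kcal/mol apart, within the allowance.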